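Consider the rearrangement `C/[NH+:5]=[C-:4]/[CH2:7][C:8](C)(C)O>>C[NH:5][C:4](=[CH2:7])[C:8](C)(C)O`, in which one molecule gives one molecule. How high is the barrier, and where between reactant and product does the transition state stand? On the convention wanted for the answer: unless something else is named, an energy here is an electronic energy at B3LYP-D3/TZVP in the gas phase, and a barrier is counted from the reactant as the data set optimised it on its own. The energies are the RGD1 data set's own, at B3LYP-D3/TZVP; the set assigned the saddle point to this reaction with a trained classifier and reports no path followed from it at a DFT level; bond orders and charges are ours, at B3LYP-D3(BJ)/def2-SVP on the data set's geometries.

The solution begins with the drawn structures. In the reactant, C4 carries a formal negative charge and is doubly bonded to N5, which carries the positive charge, a hydrogen and a methyl group. C4 is also singly bonded to the methylene carbon C7, and C7 holds C8, the carbon with two methyl groups and the hydroxyl group. In the product, C8 is attached to C4, C7 is a terminal methylene carbon doubly bonded to C4, and N5 is a neutral amine nitrogen singly bonded to C4. Two bonds to C8 therefore change: C8-C4 forms and C8-C7 breaks. The group on C8 is thus exchanged between two neighbouring carbons, and the reacting atoms C4, C7 and C8 make up a ring of three atoms at the saddle point.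

What distances does C8 keep to its two partners there? The calculation gives 2.15 Å for C8-C4 and 2.27 Å for C8-C7 at the transition state. How much bonding goes with these distances? Here the bond orders are of Wiberg's kind, in the IAO basis and the charges are IAO charges, at B3LYP-D3(BJ)/def2-SVP on the data set's geometries. The calculation gives a bond order of 0.35 for C8-C4 at the transition state and a bond order of 0.36 for C8-C7. What has become of the two bonds that frame the ring? The calculation gives a bond order of 1.33 for N5-C4 and a bond order of 1.51 for C4-C7. How is the charge spread over the three ring atoms? The calculation finds C8 with a charge of 0.29 e, C4 with a charge of -0.19 e and C7 with a charge of -0.29 e.

Where, then, does the saddle point stand between the two sides? On the shares of change: the two forming and breaking bonds have made 49% of their change in bond order on average, and the saddle point is central.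

How high is the climb? The calculation gives a 48.3 kcal/mol barrier in electronic energy at B3LYP-D3/TZVP in the gas phase (above the reactant as the data set optimised it on its own). What separates the two sides in energy? The calculation gives a -28.1 kcal/mol reaction energy in electronic energy at B3LYP-D3/TZVP in the gas phase (between the molecules of the two sides, each as the data set optimised it on its own). For the way back it gives a 76.4 kcal/mol reverse barrier in electronic energy at B3LYP-D3/TZVP in the gas phase (above the product as the data set optimised it on its own).

In short: a barrier of 48.3 kcal/mol in electronic energy at B3LYP-D3/TZVP in the gas phase (above the reactant as the data set optimised it on its own); a central transition state.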